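Notes to self: one saddle point, many numbers called "the barrier". Groups first, in `N#C[C:1](=[CH2:3])[CH-:6][N+:8]#[C:9]c1ccccc1F>>N#C[C:1]1=[CH:6][N:8]=[C:9](c2ccccc2F)[CH2:3]1`. C1 carries the cyano group and is double-bonded to C3, a methylene end. C6 bears one hydrogen and the formal minus charge. N8 has the formal plus charge, and C9 carries the fluorophenyl group. The chain C3, C1, C6, N8, C9 has its two ends free, so it can close on itself. C9-C3 forms. C1-C3 drops to a single bond, C6-C1 rises to a double bond, and C9-N8 drops to a double bond. The cyano group stays on C1, the fluorophenyl group stays on C9, and C6 keeps its hydrogen. The product, `N#CC1=CN=C(c2ccccc2F)C1`, holds a five-membered ring.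

As drawn, from left to right, this step is a 1,5-electrocyclisation of a C-vinyl nitrile ylide.

What does the bare electronic barrier come to? How far does it move once zero-point energy, enthalpy, free energy and the low modes come in? And what happens on swapping the level of theory or the medium?

What follows is electronic energy at ωB97M-V/def2-TZVP on geometries from B3LYP-D3(BJ)/def2-SVP in the gas phase, with each barrier counted from the reactant at its lowest located minimum, wherever nothing else is named. The starting number is a barrier of 9.9 kcal/mol in electronic energy above the reactant at its lowest located minimum at ωB97M-V/def2-TZVP//B3LYP-D3(BJ)/def2-SVP in the gas phase.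

Now the kinds of energy, one at a time. The first stop is a barrier of 9.7 kcal/mol in electronic energy with zero-point energy above the reactant at its lowest located minimum at ωB97M-V/def2-TZVP//B3LYP-D3(BJ)/def2-SVP in the gas phase. Next comes a barrier of 9.1 kcal/mol in enthalpy above the reactant at its lowest located minimum at ωB97M-V/def2-TZVP//B3LYP-D3(BJ)/def2-SVP in the gas phase. The calculation then has a barrier of 11.2 kcal/mol in free energy (harmonic, 1 atm) above the reactant at its lowest located minimum at ωB97M-V/def2-TZVP//B3LYP-D3(BJ)/def2-SVP in the gas phase. A new treatment of the low modes gives a barrier of 10.5 kcal/mol in free energy (low modes after Grimme, 1 atm) above the reactant at its lowest located minimum at ωB97M-V/def2-TZVP//B3LYP-D3(BJ)/def2-SVP in the gas phase.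

The standard state of a free energy for a dissolved species is the reference concentration or pressure at which that species is counted. With the harmonic treatment, the change of standard state leaves a barrier of 11.2 kcal/mol in free energy (harmonic, 1 M) above the reactant at its lowest located minimum at ωB97M-V/def2-TZVP//B3LYP-D3(BJ)/def2-SVP in the gas phase. With the low modes treated the other way, it leaves a barrier of 10.5 kcal/mol in free energy (low modes after Grimme, 1 M) above the reactant at its lowest located minimum at ωB97M-V/def2-TZVP//B3LYP-D3(BJ)/def2-SVP in the gas phase.

Turning to the level of theory, the barrier in electronic energy above the reactant at its lowest located minimum in the gas phase, always with the saddle point and the minima on both sides as optimised at B3LYP-D3(BJ)/def2-SVP, comes to 11.8 kcal/mol at B3LYP-D3(BJ)/def2-SVP, 11.9 kcal/mol at B3LYP/6-31G(d), 12.6 kcal/mol at M06-2X/def2-TZVP, 11.8 kcal/mol at ωB97X-D/def2-SVP and 9.9 kcal/mol at ωB97M-V/def2-TZVP. Each level can also be set against the one that made the geometries. From B3LYP-D3(BJ)/def2-SVP to B3LYP/6-31G(d)//B3LYP-D3(BJ)/def2-SVP the barrier, counted from the reactant at its lowest located minimum, moves by 0.1 kcal/mol: the two values count as about the same; both barriers are in electronic energy in the gas phase. From B3LYP-D3(BJ)/def2-SVP to M06-2X/def2-TZVP//B3LYP-D3(BJ)/def2-SVP the barrier, counted from the reactant at its lowest located minimum, moves by 0.8 kcal/mol: the two values count as about the same; both barriers are in electronic energy in the gas phase. From B3LYP-D3(BJ)/def2-SVP to ωB97X-D/def2-SVP//B3LYP-D3(BJ)/def2-SVP the barrier, counted from the reactant at its lowest located minimum, moves by 0.0 kcal/mol: the two values count as about the same; both barriers are in electronic energy in the gas phase.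

The continuum models come last, two for each solvent. At B3LYP-D3(BJ)/def2-SVP, in electronic energy, a conductor-like polarizable continuum model of acetonitrile in place of the gas phase moves the barrier, counted from the reactant at its lowest located minimum, by 0.6 kcal/mol: the two values count as about the same. At B3LYP-D3(BJ)/def2-SVP, in electronic energy, the SMD (solvation model based on density) continuum model of acetonitrile in place of the gas phase moves the barrier, counted from the reactant at its lowest located minimum, by 0.5 kcal/mol: the two values count as about the same. Then the second solvent. At B3LYP-D3(BJ)/def2-SVP, in electronic energy, a conductor-like polarizable continuum model of toluene in place of the gas phase moves the barrier, counted from the reactant at its lowest located minimum, by 0.3 kcal/mol: the two values count as about the same. At B3LYP-D3(BJ)/def2-SVP, in electronic energy, the SMD (solvation model based on density) continuum model of toluene in place of the gas phase moves the barrier, counted from the reactant at its lowest located minimum, by 0.3 kcal/mol: the two values count as about the same.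

That leaves where the step goes, down to the closed ring. The step has a reaction energy that comes to -47.1 kcal/mol in electronic energy between the minima at the two ends of the path at B3LYP-D3(BJ)/def2-SVP in the gas phase. It also has a reaction energy that comes to -53.7 kcal/mol in electronic energy between the minima at the two ends of the path at ωB97M-V/def2-TZVP//B3LYP-D3(BJ)/def2-SVP in the gas phase.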